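Bonds to make and break in `COC(=O)[CH2:6][C:8](C)(C)[N+:7](=[O:3])[O-:4]>>COC(=O)[CH:6]=[C:8](C)C.[N:7](=[O:3])[OH:4]`: H6-O4 has to form, H6-C6 and C8-N7 have to break. As drawn, from left to right, this step is a five-centre loss of nitrous acid from a nitroalkane. The reactant `COC(=O)[CH2:6][C:8](C)(C)[N+:7](=[O:3])[O-:4]` is a methyl ester: the ester carbonyl carbon is joined to C6, a methylene carbon, and C6 is joined to C8. H6 is one of the two hydrogens on C6. C8 bears two methyl groups and the nitro group, attached through N7. In that nitro group, N7 carries the formal positive charge, O3 is the doubly bonded oxygen, and O4 is the singly bonded oxygen with the formal negative charge. Note the hydrogen's route: it starts on C6 and ends on O4, an oxygen two bonds away from C8. What is new in `COC(=O)[CH:6]=[C:8](C)C`: C6-C8 rises to a double bond, C6 now bears the ester group and one hydrogen, and C8 bears its two methyl groups. The other product, `[O:3]=[N:7][OH:4]`, is nitrous acid: O4 now bears the former H6, and N7 and O4 carry no formal charge. Electronic energies in the gas phase, barriers from the reactant at its lowest located minimum; both levels on geometries from B3LYP-D3(BJ)/def2-SVP. At B3LYP-D3(BJ)/def2-SVP this step's barrier is 38.4 kcal/mol, at ωB97M-V/def2-TZVP 41.9 kcal/mol: a move by +3.5 kcal/mol. The moves of 94 steps computed alike in its class have the median +3.1 kcal/mol; eight of ten moves range from +2.5 kcal/mol to +4.5 kcal/mol: this step lies inside that span. What carries over to a next step computed alike is the barrier at B3LYP-D3(BJ)/def2-SVP plus the class's median, with an allowance of 1.4 kcal/mol, as an estimate of the barrier at ωB97M-V/def2-TZVP: in eight of ten cases or more a counted step stayed within the allowance. If nothing is added, this step's barrier at B3LYP-D3(BJ)/def2-SVP is 3.5 kcal/mol off the one at ωB97M-V/def2-TZVP; the median puts the sum at 41.5 kcal/mol, a distance of 0.4 kcal/mol: within the allowance. None of the 94 steps counted is this step.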